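`c1cc([C:4](CCC/[CH:5]=[CH:7]/[CH:8]=[CH2:2])=[CH2:1])co1`

The bonds that have to be made and broken run between the labelled carbons C1, C2, C4, C5, C7 and C8 of this reaction: `c1cc([C:4](CCC/[CH:5]=[CH:7]/[CH:8]=[CH2:2])=[CH2:1])co1>>c1cc([C@@:4]23CCC[C@@H:5]2[CH:7]=[CH:8][CH2:2][CH2:1]3)co1`. As drawn, from left to right, this step is an intramolecular Diels-Alder reaction.

The reactant is one molecule, and both reacting parts sit in it. C4 carries a furan ring, bonded through a ring carbon one atom removed from the oxygen, and it is double-bonded to C1, a methylene end. C4 also carries a chain of three methylene groups, and that chain ends at C5. From C5 a diene runs on: C5 is double-bonded to C7, C7 is single-bonded to C8, and C8 is double-bonded to C2, a second methylene end. The double bond between C5 and C7 is drawn trans. C5, C7 and C8 each bear one hydrogen. The outer carbons of the diene are C5, which bears the chain, and C2, which bears two hydrogens. The other double bond has C4, with the furan ring and the chain, at one end and C1, with two hydrogens, at the other.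

Two bonds form, C2-C1 and C5-C4. C8-C7 rises to a double bond. C2-C8, C7-C5 and C1-C4 each drop to a single bond. New in the product `[CH:8]1=[CH:7][C@H:5]2CCC[C@@:4]2(c2ccoc2)[CH2:1][CH2:2]1` are a six-membered ring, closed through C1, C2, C8, C7, C5 and C4, with its one double bond between C7 and C8, and a five-membered ring, made by the three chain carbons with C4 and C5, which the two rings share. C4 now bears four carbons, one of them in the furan ring, and C5 keeps one hydrogen. The product is drawn with a set configuration at both.

Geometries from B3LYP-D3(BJ)/def2-SVP; on them electronic energies in the gas phase, barriers from the reactant at its lowest located minimum. At M06-2X/def2-TZVP this step's barrier is 29.5 kcal/mol, at ωB97M-V/def2-TZVP 30.3 kcal/mol: a move by +0.8 kcal/mol. The class's own record, 329 steps computed alike: a median move of +0.2 kcal/mol, eight of ten from -0.2 kcal/mol to +0.7 kcal/mol: this step lies over the upper end of that span. The class's median move, +0.2 kcal/mol, is small: what counts on a next step of this class computed alike is the allowance: the barrier at M06-2X/def2-TZVP with the median added came within 0.5 kcal/mol of the barrier at ωB97M-V/def2-TZVP in eight of ten or more of these steps. For this step the sum is 29.7 kcal/mol and the barrier at ωB97M-V/def2-TZVP 30.3 kcal/mol: 0.6 kcal/mol apart, outside the allowance.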